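A: In `Fc1c(F)c(F)c([S@:5](=[O:6])[S:1][CH2:4]c2ccccc2)c(F)c1F>>Fc1c(F)c(F)c([S:5][OH:6])c(F)c1F.c1ccc([CH:4]=[S:1])cc1` H4-O6 forms, H4-C4 breaks and S1-S5 breaks.

B: What is joined to what at the start?

A: S5 carries O6, the pentafluorophenyl ring and S1. S1 bridges S5 and C4, and C4 carries the phenyl ring and H4. H4 has to pass from C4 to O6. In the products, C4-S1 rises to a double bond and S5-O6 drops to a single bond.

B: And the name of the step?

A: The step drawn here, read from left to right, is a syn elimination of a thiosulfinate over five centres, giving a thiocarbonyl compound and a sulfenic acid.

B: Which structures are the energies built on?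

A: The saddle point and the minima on both sides were optimised at B3LYP-D3(BJ)/def2-SVP in gas phase. At the saddle point the reacting atoms H4, O6, S5, S1 and C4 form a ring of five atoms. Every other level here is a single point on those structures.

B: Two questions, then. How high is the barrier at the level of the optimisation, and how far does the number differ from level to level?

A: Energies are given in electronic energy at B3LYP-D3(BJ)/def2-SVP in the gas phase and a barrier is counted from the reactant at its lowest located minimum, unless something else is named. The step has a 17.5 kcal/mol barrier above the reactant at its lowest located minimum, in electronic energy at B3LYP-D3(BJ)/def2-SVP in the gas phase. For the whole step the calculation gives a 10.3 kcal/mol reaction energy between the separate, relaxed molecules of the two sides, in electronic energy at B3LYP-D3(BJ)/def2-SVP in the gas phase.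

B: Take the dispersion term away, leaving B3LYP/def2-SVP. What remains?

A: On those geometries the step has a 9.4 kcal/mol barrier above the reactant at its lowest located minimum, in electronic energy at B3LYP/def2-SVP//B3LYP-D3(BJ)/def2-SVP in the gas phase. Beside it stands a -5.4 kcal/mol reaction energy between the separate, relaxed molecules of the two sides, in electronic energy at B3LYP/def2-SVP//B3LYP-D3(BJ)/def2-SVP in the gas phase. At B3LYP-D3(BJ)/def2-SVP, in electronic energy, the D3(BJ) dispersion term raises the barrier, counted from the reactant at its lowest located minimum, by 8.1 kcal/mol.

B: Keep the basis set and change the functional: what does PBE0-D3(BJ)/def2-SVP say?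

A: On the same geometries the step has a 17.5 kcal/mol barrier above the reactant at its lowest located minimum, in electronic energy at PBE0-D3(BJ)/def2-SVP//B3LYP-D3(BJ)/def2-SVP in the gas phase. The whole step comes to a 12.7 kcal/mol reaction energy between the separate, relaxed molecules of the two sides, in electronic energy at PBE0-D3(BJ)/def2-SVP//B3LYP-D3(BJ)/def2-SVP in the gas phase. In direct terms, going from B3LYP-D3(BJ)/def2-SVP to PBE0-D3(BJ)/def2-SVP//B3LYP-D3(BJ)/def2-SVP, in electronic energy in the gas phase, moves the barrier, counted from the reactant at its lowest located minimum, by 0.0 kcal/mol: the two values count as about the same.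

B: Next, one functional with two basis sets. Start with M06-2X/6-31G(d).

A: Here the step has a 22.1 kcal/mol barrier above the reactant at its lowest located minimum, in electronic energy at M06-2X/6-31G(d)//B3LYP-D3(BJ)/def2-SVP in the gas phase. Next comes a 7.3 kcal/mol reaction energy between the separate, relaxed molecules of the two sides, in electronic energy at M06-2X/6-31G(d)//B3LYP-D3(BJ)/def2-SVP in the gas phase. Going from B3LYP-D3(BJ)/def2-SVP to M06-2X/6-31G(d)//B3LYP-D3(BJ)/def2-SVP, in electronic energy in the gas phase, raises the barrier, counted from the reactant at its lowest located minimum, by 4.6 kcal/mol.

B: And with M06-2X/def2-TZVP?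

A: The saddle point now carries a 25.6 kcal/mol barrier above the reactant at its lowest located minimum, in electronic energy at M06-2X/def2-TZVP//B3LYP-D3(BJ)/def2-SVP in the gas phase. For the two sides there is a 12.4 kcal/mol reaction energy between the separate, relaxed molecules of the two sides, in electronic energy at M06-2X/def2-TZVP//B3LYP-D3(BJ)/def2-SVP in the gas phase. Going from B3LYP-D3(BJ)/def2-SVP to M06-2X/def2-TZVP//B3LYP-D3(BJ)/def2-SVP, in electronic energy in the gas phase, raises the barrier, counted from the reactant at its lowest located minimum, by 8.1 kcal/mol.

B: One level is open: ωB97X-D/def2-TZVP. What does it give for this saddle point?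

A: On those geometries the step has a 27.8 kcal/mol barrier above the reactant at its lowest located minimum, in electronic energy at ωB97X-D/def2-TZVP//B3LYP-D3(BJ)/def2-SVP in the gas phase. Beside it stands a 15.1 kcal/mol reaction energy between the separate, relaxed molecules of the two sides, in electronic energy at ωB97X-D/def2-TZVP//B3LYP-D3(BJ)/def2-SVP in the gas phase. Going from B3LYP-D3(BJ)/def2-SVP to ωB97X-D/def2-TZVP//B3LYP-D3(BJ)/def2-SVP, in electronic energy in the gas phase, raises the barrier, counted from the reactant at its lowest located minimum, by 10.3 kcal/mol.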